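Begin at the reactant end of the path, before any bond has started to change. Take the step as drawn: `C[C@@H:4](C1OCCO1)[C:1](=O)[CH:7]=[N+:5]=[N-:2]>>C[C@@H:4](C1OCCO1)[CH:7]=[C:1]=O.[N:5]#[N:2]`. As drawn, from left to right, this step is a Wolff rearrangement.

What do you have on the left? One molecule, the diazo ketone `C[C@H:4]([C:1](=O)[CH:7]=[N+:5]=[N-:2])C1OCCO1`. Walk along its chain with me. C1 is a carbonyl carbon, and it has two carbon neighbours, C4 and C7. C7 carries one hydrogen and the diazo group: C7 is bound to N5 and N5 to N2, with the formal plus charge on N5 and the formal minus charge on N2. What does C4 bear, apart from its bond to C1? A hydrogen, a methyl group and a ring carbon bound to two oxygen atoms, and C4 is a stereocentre. Now look at that ring on its own: it has five members, three carbons and two oxygens, and none of its bonds changes in this step.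

What do you have on the right? Two molecules: the ketene `C[C@H](C=C=O)C1OCCO1` and dinitrogen, `N#N`.

Which bonds have to change to get from one side to the other? Compare the connections atom by atom. C4 is bound to C1 on the left and to C7 on the right, so C4-C1 breaks and C4-C7 forms. You can picture this as C4, with its methyl group, its hydrogen and its ring, moving as one unit across from C1 to C7. C7-N5 breaks as well, and that releases N5 and N2 as a molecule of their own. Two further bonds change their order. C1-C7 rises to a double bond, which gives the ketene unit of C7, C1 and the carbonyl oxygen. N5-N2 is drawn double on the left and triple on the right.

What stays at the reacting atoms? C7 keeps its hydrogen and is bound to C4 on the right. C1 keeps its oxygen and ends with two neighbours, that oxygen and C7. Neither N5 nor N2 carries a formal charge in dinitrogen. Three bonds, then, are made or broken: C4-C7, C4-C1 and C7-N5.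

At B3LYP-D3(BJ)/def2-SVP in the gas phase: electronic energies, counted from the minimum at the reactant end of the path; a bond's progress is the share made of its change in Wiberg bond order between the path's two ends. This step's barrier is 42.5 kcal/mol and its reaction energy -24.0 kcal/mol. The saddle point has C4-C7 at 2.23 Å (bond order 0.17), C4-C1 at 1.60 Å (bond order 0.79) and C7-N5 at 2.18 Å (bond order 0.22). The 90 steps of its class, computed alike, have a median of 40% for how far the three forming and breaking bonds have come at the saddle point, and eight of ten lie between 39% and 41%; here it is 39% on the mean: this step lies at the lower edge of that span, within a point of its end. Cut in two at their median reaction energy, -23.2 kcal/mol, these steps stand so: the more downhill half has its saddle points at a median of 40%, the other half at 40%: within a point of each other: in this class the two halves do not part; this step is of the more downhill half. Three classes, computed alike and ordered by their median reaction energies, each with that median and, behind it, the median of how far the bonds have come at its saddle points: a 1,3-dipolar cycloaddition of a nitrile imine to an alkyne, 149 steps: -107.9 kcal/mol, 15%; this step's class, 90 steps: -23.2 kcal/mol, 40%; a loss of carbon dioxide from a 1,3,4-oxathiazol-2-one to a nitrile sulfide, 44 steps: +8.6 kcal/mol, 62%. Within one point of the median of this step's class: there lie eight of ten or more of its steps, and so much a next step of the class has to allow for. This step's barrier is better taken from ωB97M-V/def2-TZVP, which on the same geometries gives 32.5 kcal/mol. For steps of this kind ωB97M-V/def2-TZVP puts the reaction energy about 10 kcal/mol lower than B3LYP-D3(BJ)/def2-SVP does, which would make it about -34 kcal/mol for this step. At ωB97M-V/def2-TZVP the median reaction energy for this step's class would be about -33 kcal/mol in place of -23.2 kcal/mol. At ωB97M-V/def2-TZVP the median reaction energy for the loss of carbon dioxide from a 1,3,4-oxathiazol-2-one to a nitrile sulfide would be about +18 kcal/mol in place of +8.6 kcal/mol.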